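Look at what sits on the reacting atoms in the reaction as drawn: `C[C:1](C)=[N+:9]=[N-:4].C[C:3](C)=[CH2:6]>>C[C:1]1(C)[N:9]=[N:4][CH2:6][C:3]1(C)C`. The step drawn here, read from left to right, is a 1,3-dipolar cycloaddition of a diazo compound to an alkene.

What sits on C1? Two methyl groups, and this carbon bears no hydrogen. C1 is the carbon end of the diazo compound `C[C:1](C)=[N+:9]=[N-:4]`, and its third neighbour is N9, joined to it by a double bond. N9 carries a formal positive charge. The chain ends at N4, which carries a formal negative charge and bears no group at all.

And the alkene `[CH2:6]=[C:3](C)C`? Its double bond runs from C3 to C6. C3 also carries two methyl groups and no hydrogen. C6 is a methylene end, with its two hydrogens and nothing else.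

Which bonds must change? Read the labels across the arrow. Two bonds form: C1-C3 joins the two carbons that carry the methyl groups, and N4-C6 joins the end of the nitrogen chain to the methylene end. C1-N9 drops to a single bond, and C3-C6 drops to a single bond.

What is new in the product `C[C:3]1(C)[CH2:6][N:4]=[N:9][C:1]1(C)C`? A ring of five atoms, with its one double bond between N9 and N4. Neither nitrogen carries a formal charge there. C1 now bears C3, N9 and its two methyl groups, C3 bears C1, C6 and its two methyl groups, and C6 keeps its two hydrogens and bears N4.

Electronic energies in the gas phase, barriers from the separated molecules; both levels on geometries from B3LYP-D3(BJ)/def2-SVP. This step's barrier is 23.8 kcal/mol at B3LYP/def2-SVP and 14.4 kcal/mol at B3LYP-D3(BJ)/def2-SVP: it moves by -9.4 kcal/mol. The class's own record, 633 steps computed alike: a median move of -8.4 kcal/mol, eight of ten from -10.2 kcal/mol to -6.8 kcal/mol: this step lies inside that span. A next step of this class computed alike: its barrier at B3LYP/def2-SVP plus the class's median, give or take 1.8 kcal/mol, is what to expect at B3LYP-D3(BJ)/def2-SVP: it held in eight of ten or more of these steps. On this step itself 23.8 kcal/mol with the median added gives 15.4 kcal/mol, 1.0 kcal/mol from the 14.4 kcal/mol at B3LYP-D3(BJ)/def2-SVP: within that allowance.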